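The bonds to be made and altered stand in the reaction as drawn, `C[N-:6][N+:5]#[C:3]C(F)(F)F.N#C[C:8]#[C:4]C#N>>C[n:6]1[n:5][c:3](C(F)(F)F)[c:8](C#N)[c:4]1C#N`. As drawn, from left to right, this step is a 1,3-dipolar cycloaddition of a nitrile imine to an alkyne.

Two bonds form, C3-N6 being no part of this: the new links are C3-C8 and N6-C4, and no bond breaks outright, since every atom of the two reactants stays in the product. The nitrile imine offers a chain of three reacting atoms, N6, N5 and C3. N6 carries the formal negative charge and a methyl group. N5 carries the formal positive charge and has no substituent; it is joined to N6 by a single bond and to C3 by a triple bond. C3 bears a trifluoromethyl group, so the two ends of the chain differ, with a nitrogen and its methyl group at one end and a carbon and its trifluoromethyl group at the other. The alkyne is dicyanoacetylene. C8 and C4 are joined by a triple bond and each carries one cyano group, so exchanging these two labels gives the same molecule, and the same product results whichever alkyne carbon meets which end of the chain. The bonds of the cyano groups and of the trifluoromethyl group are not among those that change.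

The product is a pyrazole, a five-membered ring of N6, N5, C3, C8 and C4 closed by the two new bonds. C3-N5 and C8-C4, triple as drawn in the reactants, are ring bonds there, and N5-N6 is a ring bond as well. No formal charge remains on N6 or N5.

On geometries from B3LYP-D3(BJ)/def2-SVP throughout: electronic energies in the gas phase, with barriers from the complex of the two partners. The two molecules first bind to a complex that lies 6.5 kcal/mol below them at B3LYP-D3(BJ)/def2-SVP; the saddle point lies above that complex and 0.4 kcal/mol below the separated molecules: hence the barriers here count from the complex. The depth of the complex is no sharp number here: in a double-zeta basis close partners borrow each other's basis functions, and that lowers both the complex and the transition state by a few kcal/mol against the separated molecules. 6.1 kcal/mol at B3LYP-D3(BJ)/def2-SVP, 7.4 kcal/mol at ωB97M-V/def2-TZVP: this step's barrier moves by +1.3 kcal/mol between the two. The 153 steps of its class computed alike show +1.8 kcal/mol in the median for that change, eight of ten between +0.7 kcal/mol and +2.9 kcal/mol: this step lies inside that span. The barrier at B3LYP-D3(BJ)/def2-SVP with the class's median added came within 1.1 kcal/mol of the barrier at ωB97M-V/def2-TZVP in eight of ten or more of these steps: allow for as much on a next step of the class. This step's own sum, 7.9 kcal/mol, misses its barrier at ωB97M-V/def2-TZVP by 0.5 kcal/mol: within the allowance; taken as it is, the barrier at B3LYP-D3(BJ)/def2-SVP misses that at ωB97M-V/def2-TZVP by 1.3 kcal/mol; this step is one of the 153 steps counted.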